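Reacting atoms and their groups, straight off the drawing: `[CH2:8]=[N+:5]=[N-:7].C/[CH:3]=[CH:2]/CO>>C[C@@H:3]1[CH2:8][N:5]=[N:7][C@H:2]1CO`. C3 carries a methyl group and C2 a hydroxymethyl group, and each of these two alkene carbons also has one hydrogen. As drawn, from left to right, this step is a 1,3-dipolar cycloaddition of a diazo compound to an alkene.

The diazo molecule is diazomethane: C8 is a methylene end with two hydrogens and nothing else on it, double-bonded to N5, which has the formal plus charge, and N5 is double-bonded in turn to the terminal N7, which has the formal minus charge. The alkene is an allylic alcohol, with C3-C2 as its double bond, drawn trans: the methyl group and the hydroxymethyl group stand on opposite sides of it. The hydroxyl oxygen hangs on the carbon attached to C2, outside the reacting atoms, and that whole group comes through unchanged.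

Two bonds form. C8-C3 joins the methylene end of diazomethane to the alkene carbon with the methyl group. N7-C2 joins the terminal nitrogen to the alkene carbon with the hydroxymethyl group. C8-N5 drops to a single bond, and C3-C2 drops to a single bond. No hydrogen changes place, and both nitrogens stay in the molecule.

New in the product is a five-membered ring closed by those two bonds, with N5 and N7 neutral and joined to each other by a double bond. C8 now bears two hydrogens between C3 and N5, C3 bears the methyl group and one hydrogen, and C2 bears the hydroxymethyl group and one hydrogen; C3 and C2 are both drawn as stereocentres.

Counted from the separated molecules: electronic energies, gas phase, geometries from B3LYP-D3(BJ)/def2-SVP throughout. +2.3 kcal/mol: by so much this step's barrier moves from B3LYP-D3(BJ)/def2-SVP, 13.2 kcal/mol, to B3LYP-D3(BJ)/def2-TZVP, 15.5 kcal/mol. Of its class 633 steps are computed alike: for them that move has a median of +2.9 kcal/mol, and eight of ten lie between +2.1 kcal/mol and +4.3 kcal/mol: this step lies inside that span. A next step of this class computed alike: its barrier at B3LYP-D3(BJ)/def2-SVP plus the class's median, give or take 1.4 kcal/mol, is what to expect at B3LYP-D3(BJ)/def2-TZVP: it held in eight of ten or more of these steps. Tried on this step: 16.1 kcal/mol expected, 15.5 kcal/mol found at B3LYP-D3(BJ)/def2-TZVP: off by 0.6 kcal/mol, inside the allowance.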